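`CC(C)[CH2:6][c:7]1[n:5][o:8][c:2](=O)[o:3]1`

I start with what is drawn. There is a ring of five atoms: C7, N5, O8, C2, O3. C7 carries C6, the methylene carbon of a branched alkyl chain. C2 sits between O8 and O3 and carries a carbonyl oxygen. N5 is bound to O8. Now the step itself: `CC(C)[CH2:6][c:7]1[n:5][o:8][c:2](=O)[o:3]1>>CC(C)[CH2:6][N:5]=[C:7]=[O:3].O=[C:2]=[O:8]`. As drawn, from left to right, this step is a loss of carbon dioxide from a dioxazolone to an isocyanate (the Lossen type).

I read both sides and commit. C6-N5 forms. C6-C7, N5-O8 and C2-O3 break. So C6 moves from C7 to N5. C2 leaves with O8 and its carbonyl oxygen as carbon dioxide. C7-O3 rises to a double bond in the drawn product.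

How hard should this be? The forecaster reasoned that N5-O8 would be the weakest link in the ring. It reasoned that breaking this bond would start the process. The forecaster judged that the bond would be weak but not extraordinarily weak. It thought that a primary migrating carbon would carry partial positive charge poorly. It argued that this would push the barrier up. The forecaster expected carbon dioxide and the isocyanate to be very stable products. It reasoned that their strong double bonds would make the reaction energy negative.

Now I need an energy. The level is ωB97M-V/def2-TZVP//B3LYP-D3(BJ)/def2-SVP in the gas phase and the energies are given in electronic energy, unless something else is named; a barrier is counted from the reactant at its lowest located minimum. The calculation gives a 42.9 kcal/mol barrier in electronic energy above the reactant at its lowest located minimum at ωB97M-V/def2-TZVP//B3LYP-D3(BJ)/def2-SVP in the gas phase. The blind forecast of 35.0 kcal/mol for the barrier in electronic energy above the reactant at its lowest located minimum at ωB97M-V/def2-TZVP//B3LYP-D3(BJ)/def2-SVP in the gas phase was 7.9 kcal/mol too low.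

That is the bare electronic count, so I go on to the other kinds. Zero-point energy is the vibrational energy that a molecule keeps even in its lowest state. I fold that term in and arrive at a 39.8 kcal/mol barrier in electronic energy with zero-point energy above the reactant at its lowest located minimum at ωB97M-V/def2-TZVP//B3LYP-D3(BJ)/def2-SVP in the gas phase. Moving to enthalpy, I have a 40.4 kcal/mol barrier in enthalpy above the reactant at its lowest located minimum at ωB97M-V/def2-TZVP//B3LYP-D3(BJ)/def2-SVP in the gas phase. For free energy I take a 39.1 kcal/mol barrier in free energy (harmonic, 1 atm) above the reactant at its lowest located minimum at ωB97M-V/def2-TZVP//B3LYP-D3(BJ)/def2-SVP in the gas phase. Changing the standard state leaves me with a 39.1 kcal/mol barrier in free energy (harmonic, 1 M) above the reactant at its lowest located minimum at ωB97M-V/def2-TZVP//B3LYP-D3(BJ)/def2-SVP in the gas phase. Now the low modes, where the calculation has a 39.2 kcal/mol barrier in free energy (low modes after Grimme, 1 atm) above the reactant at its lowest located minimum at ωB97M-V/def2-TZVP//B3LYP-D3(BJ)/def2-SVP in the gas phase. With the standard state changed once more, I hold a 39.2 kcal/mol barrier in free energy (low modes after Grimme, 1 M) above the reactant at its lowest located minimum at ωB97M-V/def2-TZVP//B3LYP-D3(BJ)/def2-SVP in the gas phase.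

Where does the count start? Back in electronic energy, I count from the minimum at the reactant end of the path and get a 42.0 kcal/mol barrier in electronic energy above the minimum at the reactant end of the path at ωB97M-V/def2-TZVP//B3LYP-D3(BJ)/def2-SVP in the gas phase.

Now I look at where the step leads. The path ends with a -39.4 kcal/mol reaction energy in electronic energy between the minima at the two ends of the path at ωB97M-V/def2-TZVP//B3LYP-D3(BJ)/def2-SVP in the gas phase. The calculation also has a -44.7 kcal/mol reaction energy in electronic energy between the minima at the two ends of the path at B3LYP-D3(BJ)/def2-SVP in the gas phase. The separated molecules show a -35.5 kcal/mol reaction energy in electronic energy between the separate, relaxed molecules of the two sides at ωB97M-V/def2-TZVP//B3LYP-D3(BJ)/def2-SVP in the gas phase. The blind forecast of -62.0 kcal/mol for the reaction energy in electronic energy between the separate, relaxed molecules of the two sides at ωB97M-V/def2-TZVP//B3LYP-D3(BJ)/def2-SVP in the gas phase was 26.5 kcal/mol too low.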